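The reaction under discussion is `[H]/N=C\[CH:1]=[N:8]\[H].[H]/N=[CH:2]\[NH2:6]>>[H]/N=C\[CH2:1][NH2:8].N=[C:2]=[NH:6]`. The forecaster thought first of two hydrogens passing together from one molecule to the other around a closed cycle of atoms.

Partner A is `[H]/N=[CH:2]\[NH2:6]`, which bears C2, H2, H6 and N6, and partner B is `[H]/N=C\[CH:1]=[N:8]\[H]`, which bears C1 and N8. In partner A, C2 carries H2, N6 and an imine nitrogen, and N6 carries H6. In partner B, C1 is double-bonded to N8 and joined to the carbon of a second imine group. As drawn, H2-C1 and H6-N8 form, while C2-H2 and N6-H6 break. N6-C2 rises to a double bond and C1-N8 drops to a single bond. Only hydrogens change hands, so two molecules go in and two separate molecules come out.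

The forecaster reasoned that partner A would collapse into a framework of cumulated double bonds as it handed over both hydrogens. It argued that breaking C2-H2 would cost considerably more than breaking N6-H6. It thought that C2 had no lone pair to help H2 leave. The forecaster judged partner B well suited to receive the hydrogens. The imine group next to C1 should stabilise the developing change there. The forecaster assumed that the driving force from forming the cumulated product would be modest, and that the two ends of the step would lie close in energy. It concluded that the cost of stretching C2-H2 would largely set the barrier, and it guessed a figure for that barrier. At the saddle point, H6 should already stand rather close to N8. H2 should stand roughly midway between C2 and C1. The forecaster guessed a length for each of these two forming bonds. It pictured bonds roughly half made and half broken, and it concluded that the transition state would lie centrally along the path.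

The energies can now be taken up. The level is ωB97M-V/def2-TZVP//B3LYP-D3(BJ)/def2-SVP in the gas phase and the energies are given in electronic energy, unless something else is named; a barrier is counted from the complex of the two partners. The step carries a -5.9 kcal/mol reaction energy in electronic energy between the minima at the two ends of the path at ωB97M-V/def2-TZVP//B3LYP-D3(BJ)/def2-SVP in the gas phase. At this level, the step runs further downhill than the forecaster's guess of two ends close in energy. For the climb itself, on the geometries optimised at B3LYP-D3(BJ)/def2-SVP, the saddle point's and those of the minima on both sides, the barrier in electronic energy above the complex of the two partners in the gas phase comes to 45.3 kcal/mol at B3LYP-D3(BJ)/def2-SVP, 49.2 kcal/mol at M06-2X/def2-TZVP and 51.2 kcal/mol at ωB97M-V/def2-TZVP. The blind forecast of 32.0 kcal/mol for the barrier in electronic energy above the complex of the two partners at ωB97M-V/def2-TZVP//B3LYP-D3(BJ)/def2-SVP in the gas phase came out 19.2 kcal/mol too low.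

Each partner has to change shape to reach the saddle point. The electronic distortion energy of partner A at B3LYP-D3(BJ)/def2-SVP in the gas phase, 73.0 kcal/mol, is larger than that of partner B, 9.5 kcal/mol. Set against this stands an electronic interaction energy of -46.5 kcal/mol between the two distorted partners at the transition state at B3LYP-D3(BJ)/def2-SVP in the gas phase. The frontier orbitals come next. One pairing involves the HOMO of partner A at -6.6 eV at B3LYP-D3(BJ)/def2-SVP and the LUMO of partner B at -2.0 eV at B3LYP-D3(BJ)/def2-SVP. The opposite pairing involves the HOMO of partner B at -7.4 eV at B3LYP-D3(BJ)/def2-SVP and the LUMO of partner A at 1.0 eV at B3LYP-D3(BJ)/def2-SVP. The gap from the HOMO of partner A to the LUMO of partner B at B3LYP-D3(BJ)/def2-SVP, 4.6 eV, is smaller than the gap from the HOMO of partner B to the LUMO of partner A at B3LYP-D3(BJ)/def2-SVP, 8.4 eV.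

Now the geometry. The saddle point has a single imaginary frequency of 1062i cm-1, and the path has a single stage. There the reacting atoms form a ring of six atoms: C1, N8, H6, N6, C2 and H2. On the side of the transferring carbon, the path runs through C2-H2 at 1.10 Å at the reactant end of the path and C2-H2 at 1.28 Å at the transition state. At the receiving carbon, the optimised structure has H2-C1 at 1.46 Å, set beside H2-C1 at 1.11 Å at the product end of the path. The blind forecast of 1.42 Å for H2-C1 at the transition state came out 0.04 Å too short, which counts as a hit. The nitrogen side of the ring offers N6-H6 at 1.02 Å at the reactant end of the path and N6-H6 at 1.46 Å at the transition state. At the receiving nitrogen, the saddle point carries H6-N8 at 1.15 Å, set beside H6-N8 at 1.02 Å at the product end of the path. The blind forecast of 1.30 Å for H6-N8 at the transition state came out 0.15 Å too long.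

The last question concerns the state of the bonds, and here charges are IAO charges and bond orders are Wiberg bond orders in the IAO basis, at B3LYP-D3(BJ)/def2-SVP. For the hydrogen bridges, the bond order of H2-C1 at the transition state, 0.36, is smaller than that of H6-N8, 0.60, and the bond order of C2-H2 at the transition state, 0.53, is larger than that of N6-H6, 0.31. The two bonds between heavy atoms show a bond order of 1.50 for N6-C2 at the transition state and a bond order of 1.37 for C1-N8. On the carbon side, H2-C1 stands at 39% of its change in bond order, and C2-H2 stands at 42% of its change in bond order. On the nitrogen side, H6-N8 stands at 64% of its change in bond order, and N6-H6 stands at 65% of its change in bond order. The four forming and breaking bonds have made 52% of their change in bond order on average. The blind forecast that the transition state would be central holds: this is a central transition state.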